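In `C[C:5](C)([CH2:1]C1OCCO1)[N+:2](=[O:8])[O-:3]`, C5 is a fully substituted carbon: it carries two methyl groups and the nitro group, whose nitrogen N2 has a formal positive charge and whose oxygen O3 has a formal negative charge, while O8 is drawn with a double bond to N2. The neighbour of C5 is the methylene carbon C1, and H1 is one of its two hydrogens. The other substituent on that methylene is a ring. This ring has five members, two of them oxygen atoms, and none of its atoms carries a label.

The step as drawn is `C[C:5](C)([CH2:1]C1OCCO1)[N+:2](=[O:8])[O-:3]>>C[C:5](C)=[CH:1]C1OCCO1.[N:2](=[O:8])[OH:3]`. On the right, C5 and C1 stand in `C[C:5](C)=[CH:1]C1OCCO1`, and N2, O3, O8 and H1 leave as `[O:8]=[N:2][OH:3]`. Reading across the arrow, two bonds break and one forms: C5-N2 breaks, H1-C1 breaks and H1-O3 forms, and C1-C5 rises to a double bond. As drawn, from left to right, this step is a five-centre loss of nitrous acid from a nitroalkane.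

The saddle point and the minima on both sides were optimised at B3LYP-D3(BJ)/def2-SVP, and every other level named below is a single point on that set of geometries. How high above the reactant does the saddle point lie, and how far does that number differ from level to level? What energy separates the two sides of the step? Unless something else is named, an energy here is an electronic energy at B3LYP-D3(BJ)/def2-SVP in the gas phase and a barrier is counted from the reactant at its lowest located minimum.

Two changes of basis set come first. In electronic energy in the gas phase, the change from B3LYP-D3(BJ)/def2-SVP to B3LYP-D3(BJ)/6-31G(d)//B3LYP-D3(BJ)/def2-SVP raises the barrier, counted from the reactant at its lowest located minimum, by 1.4 kcal/mol. Next, in electronic energy in the gas phase, the change from B3LYP-D3(BJ)/def2-SVP to B3LYP-D3(BJ)/def2-TZVP//B3LYP-D3(BJ)/def2-SVP lowers the barrier, counted from the reactant at its lowest located minimum, by 2.3 kcal/mol. A change of functional on the original basis set is the third case. Here, in electronic energy in the gas phase, the change from B3LYP-D3(BJ)/def2-SVP to PBE0-D3(BJ)/def2-SVP//B3LYP-D3(BJ)/def2-SVP raises the barrier, counted from the reactant at its lowest located minimum, by 3.3 kcal/mol. Two further levels use a third functional, one with another basis set and one with the original basis set. For the first of these, in electronic energy in the gas phase, the change from B3LYP-D3(BJ)/def2-SVP to ωB97X-D/6-311+G(d,p)//B3LYP-D3(BJ)/def2-SVP raises the barrier, counted from the reactant at its lowest located minimum, by 2.9 kcal/mol. For the second, in electronic energy in the gas phase, the change from B3LYP-D3(BJ)/def2-SVP to ωB97X-D/def2-SVP//B3LYP-D3(BJ)/def2-SVP raises the barrier, counted from the reactant at its lowest located minimum, by 5.2 kcal/mol.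

What, then, are the barriers themselves? In the calculation, the barrier in electronic energy above the reactant at its lowest located minimum in the gas phase, always with the saddle point and the minima on both sides as optimised at B3LYP-D3(BJ)/def2-SVP, comes to 43.0 kcal/mol at B3LYP-D3(BJ)/def2-SVP, 44.4 kcal/mol at B3LYP-D3(BJ)/6-31G(d), 40.7 kcal/mol at B3LYP-D3(BJ)/def2-TZVP, 46.3 kcal/mol at PBE0-D3(BJ)/def2-SVP, 45.9 kcal/mol at ωB97X-D/6-311+G(d,p) and 48.2 kcal/mol at ωB97X-D/def2-SVP.

Now the energy between the two sides of the step. The geometry's own level comes to a 30.0 kcal/mol reaction energy at B3LYP-D3(BJ)/def2-SVP in the gas phase, in electronic energy, between the separate, relaxed molecules of the two sides. The two other basis sets give a 29.1 kcal/mol reaction energy at B3LYP-D3(BJ)/6-31G(d)//B3LYP-D3(BJ)/def2-SVP in the gas phase, in electronic energy, between the separate, relaxed molecules of the two sides and a 21.4 kcal/mol reaction energy at B3LYP-D3(BJ)/def2-TZVP//B3LYP-D3(BJ)/def2-SVP in the gas phase, in electronic energy, between the separate, relaxed molecules of the two sides. The second functional gives a 34.8 kcal/mol reaction energy at PBE0-D3(BJ)/def2-SVP//B3LYP-D3(BJ)/def2-SVP in the gas phase, in electronic energy, between the separate, relaxed molecules of the two sides. The third functional, on its two basis sets, gives a 27.0 kcal/mol reaction energy at ωB97X-D/6-311+G(d,p)//B3LYP-D3(BJ)/def2-SVP in the gas phase, in electronic energy, between the separate, relaxed molecules of the two sides and a 32.6 kcal/mol reaction energy at ωB97X-D/def2-SVP//B3LYP-D3(BJ)/def2-SVP in the gas phase, in electronic energy, between the separate, relaxed molecules of the two sides.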